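The groups on and next to the reacting atoms can be read directly from the drawing `CC(=O)[N-:5]/[N+:4](C)=[N:1]/C.C[Se][CH:8]=[CH2:7]>>C[Se][C@@H:8]1[N:5](C(C)=O)[N:4](C)[N:1](C)[CH2:7]1`. The step drawn here, read from left to right, is a 1,3-dipolar cycloaddition of an azimine to an alkene.

The azimine `C/[N:1]=[N+:4](\C)[N-:5]C(C)=O` is an open chain of three nitrogen atoms, N1, N4 and N5. Each of them bears one substituent: a methyl group on the terminal atom N1, a methyl group on the central atom N4, and an acetyl group on the other terminal atom, N5, with the carbonyl carbon bonded directly to that nitrogen. N1 and N4 are joined by a double bond, N4 and N5 by a single bond; the formal positive charge stands on N4 and the formal negative charge on N5. The alkene `[CH2:7]=[CH:8][Se]C` is methyl vinyl selenide. Its carbon C7 is a methylene end bearing two hydrogens, and its carbon C8 bears one hydrogen and the selenium atom, which carries a methyl group of its own.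

Two bonds form: N1-C7, which joins the methyl-bearing terminal nitrogen to the methylene end, and N5-C8, which joins the acetyl-bearing nitrogen to the selenium-bearing carbon. N1-N4 drops to a single bond, and C7-C8 drops to a single bond. N4-N5 is drawn as a single bond on each side. At the saddle point the five reacting atoms make up a ring, in the endo arrangement. New in the product `C[Se][C@H:8]1[CH2:7][N:1](C)[N:4](C)[N:5]1C(C)=O` are the two bonds to carbon, which close a saturated ring of three nitrogens and two carbons; the formal charges are gone, and C8 is a drawn stereocentre.

The geometries come from B3LYP-D3(BJ)/def2-SVP; the barriers, electronic energies in the gas phase, count from the complex of the two partners. Counted from the separated molecules this step's barrier at B3LYP-D3(BJ)/def2-SVP is 1.6 kcal/mol: the two first bind to a complex 10.5 kcal/mol below them, and it is from that complex that the climb to the saddle point starts; so the barriers here count from it. One caution: in a basis of this size each partner borrows the other's basis functions once the two are close, which lowers the complex and the transition state by a few kcal/mol against the separated molecules (basis-set superposition).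

From B3LYP-D3(BJ)/def2-SVP to B3LYP-D3(BJ)/def2-TZVP this step's barrier goes from 12.1 kcal/mol to 14.7 kcal/mol: by +2.6 kcal/mol. Over 186 steps of the class, computed alike, that change has a median of +2.9 kcal/mol; its middle eight tenths run from +2.0 kcal/mol to +3.9 kcal/mol: this step lies inside that span. In eight of ten or more of these steps the class's median, added to the barrier at B3LYP-D3(BJ)/def2-SVP, gave the barrier at B3LYP-D3(BJ)/def2-TZVP to within 1.0 kcal/mol: on a next step of the class computed alike allow for that much. For this step too the sum came within the allowance: 15.0 kcal/mol, 0.3 kcal/mol from its barrier at B3LYP-D3(BJ)/def2-TZVP; without the median added the miss is 2.6 kcal/mol; this step is itself among the 186 steps counted.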